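Question: which bonds are made and broken in `CC(C)[C:2](=[CH2:4])[CH2:8][O:6][S@:3](C)=O>>CC(C)[C:2]([CH2:4][S@@:3](C)(=O)=[O:6])=[CH2:8]`, and what does the barrier of this step say about a further step of its class?

The step drawn here, read from left to right, is a [2,3] rearrangement of an allyl sulfinate to an allyl sulfone.

C4-S3 is the new bond, and C8-O6 is the bond that breaks. In the reactant, C2 is an alkene carbon that bears the isopropyl group; it is doubly bonded to the methylene end C4 and singly bonded to the methylene carbon C8. C8 carries O6, and O6 links it to S3, which also bears a methyl group and a doubly bonded oxygen. C4 and S3 share no bond in the reactant. At the saddle point, C4, C2, C8, O6 and S3 form a ring of five atoms. In the same step C2-C8 rises to a double bond, C4-C2 drops to a single bond and O6-S3 rises to a double bond. In the product, S3 bears two doubly bonded oxygens, O6 among them, and the methyl group, and C8 is the methylene end of the alkene.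

Barriers are heights above the reactant at its lowest located minimum; the structures are the gas-phase ones throughout, and a solvent model is laid on them in single-point calculations; every barrier here is an electronic energy at B3LYP-D3(BJ)/def2-SVP. From the gas phase to a conductor-like polarizable continuum model of toluene this step's barrier goes from 34.9 kcal/mol to 33.3 kcal/mol, and the shift is -1.6 kcal/mol. Among the steps counted for the class, 96 in all, the same change of medium shifts the barrier by -1.7 kcal/mol in the median, and by -2.4 kcal/mol to -1.4 kcal/mol in eight of ten; this step belongs to those counted and lies within that span. When a further step of the class is taken up, take 1.7 kcal/mol off the value in the gas phase, and the result estimates that step's barrier in the conductor-like model of toluene, in most cases within 0.7 kcal/mol (so far does the span reach from its median); no error of a continuum model is in that margin, only the spread of the shift. Carried out on this step, the rule gives 34.9 kcal/mol less 1.7 kcal/mol, that is 33.2 kcal/mol; in the conductor-like model of toluene the calculation finds 33.3 kcal/mol, a distance of 0.1 kcal/mol, inside the margin; without the 1.7 kcal/mol of the rule the gap is 1.6 kcal/mol.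

How often such an estimate holds was counted on some computed cases of the class; for further cases it may hold less often.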